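The amine borane `[BH3-:9][NH3+:3]` carries three hydrogens on boron B9 and three on nitrogen N3, with the negative formal charge drawn on B9 and the positive one on N3. In the ketone `C[C:4](=[O:8])CF`, the carbonyl carbon C4 bears a methyl group and a fluoromethyl group, and its double bond runs to oxygen O8.

As drawn, from left to right, this step is a transfer of two hydrogens from an amine borane to a carbonyl group.

Hydrogen H9 moves from B9 to C4, and H3 moves from N3 to O8. So B9-H9 and H3-N3 break, H9-C4 and H3-O8 form, and C4-O8 drops to a single bond. What comes out is `BN` and the alcohol `C[C@@H](O)CF`.

How high is the climb to the saddle point of this step? Which kind of energy does a quoted barrier use, and from which starting point is it counted?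

One convention first: what follows is electronic energy at ωB97M-V/def2-TZVP on geometries from B3LYP-D3(BJ)/def2-SVP in the gas phase wherever nothing else is named, with each barrier counted from the separated molecules. On that footing the calculation gives the step a 5.4 kcal/mol barrier in electronic energy above the separated molecules at ωB97M-V/def2-TZVP//B3LYP-D3(BJ)/def2-SVP in the gas phase. The next kind of energy puts the saddle point at a 5.1 kcal/mol barrier in electronic energy with zero-point energy above the separated molecules at ωB97M-V/def2-TZVP//B3LYP-D3(BJ)/def2-SVP in the gas phase. One kind further, the step shows a 4.0 kcal/mol barrier in enthalpy above the separated molecules at ωB97M-V/def2-TZVP//B3LYP-D3(BJ)/def2-SVP in the gas phase.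

In free energy the step carries a 16.6 kcal/mol barrier in free energy (harmonic, 1 atm) above the separated molecules at ωB97M-V/def2-TZVP//B3LYP-D3(BJ)/def2-SVP in the gas phase. The free energy of activation is the free-energy difference between the saddle point and the starting point, and it is the number that enters a rate. The treatment of the low modes comes next, with a 16.8 kcal/mol barrier in free energy (low modes after Grimme, 1 atm) above the separated molecules at ωB97M-V/def2-TZVP//B3LYP-D3(BJ)/def2-SVP in the gas phase. The standard state is the final change, and it brings a 14.9 kcal/mol barrier in free energy (low modes after Grimme, 1 M) above the separated molecules at ωB97M-V/def2-TZVP//B3LYP-D3(BJ)/def2-SVP in the gas phase.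

All of these count from the separated molecules. A second starting point gives the step a 15.5 kcal/mol barrier in electronic energy above the complex of the two partners at ωB97M-V/def2-TZVP//B3LYP-D3(BJ)/def2-SVP in the gas phase. The free energy just reached becomes a 15.6 kcal/mol barrier in free energy (low modes after Grimme, 1 M) above the complex of the two partners at ωB97M-V/def2-TZVP//B3LYP-D3(BJ)/def2-SVP in the gas phase.

How far apart do the two zeros lie?

Counted from the complex of the two partners the barrier in electronic energy at B3LYP-D3(BJ)/def2-SVP in the gas phase is 13.5 kcal/mol higher than counted from the separated molecules. The depth of the complex is no sharp number here: in a double-zeta basis close partners borrow each other's basis functions, and that lowers both the complex and the transition state by a few kcal/mol against the separated molecules.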